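`C[CH:3]([CH3:9])[C@@H:2](C)[C:4]#[N:8]`

Look at the bonds that have to be made and broken. N8-H9 forms. C9-H9 breaks, and C3-C2 breaks as well. That makes one new bond and two broken ones, and you can read all three straight off the labelled starting material, `C[CH:3]([CH3:9])[C@@H:2](C)[C:4]#[N:8]`.

What is left when they are done? C3 and C9 stay joined, and C3-C9 rises to a double bond, which gives you `[CH2:9]=[CH:3]C`. On the other fragment C2-C4 rises to a double bond, while C4-N8 drops to a double bond, and N8 now carries the former H9: that is `CC=C=N`. So one molecule has come apart into two.

How do these atoms meet? Follow the chain from H9 to C9, on to C3, C2, C4 and N8, and then back to H9. At the saddle point the reacting atoms form a ring of six atoms.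

Now you need an energy, and an energy needs a convention. Here it is: what follows is electronic energy at B3LYP-D3(BJ)/def2-SVP in the gas phase wherever nothing else is named, with each barrier counted from the minimum at the reactant end of the path. The saddle point and the minima on both sides of it were optimised at that level, and every other level you will meet is a single point on those structures.

Three questions are open. How high is the barrier at the geometry's own level? What does the dispersion term do to it? And what comes out with the other level on the same structures?

Take the levels in turn. For this hydrogen transfer with its carbon-carbon cleavage, the barrier in electronic energy above the minimum at the reactant end of the path in the gas phase, always with the saddle point and the minima on both sides as optimised at B3LYP-D3(BJ)/def2-SVP, comes to 63.6 kcal/mol at B3LYP-D3(BJ)/def2-SVP, 64.0 kcal/mol at B3LYP/def2-SVP and 72.2 kcal/mol at ωB97M-V/def2-TZVP.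

Begin with the pair of levels that differ only in the dispersion term. Here you find that at B3LYP-D3(BJ)/def2-SVP, in electronic energy, the D3(BJ) dispersion term moves the barrier, counted from the minimum at the reactant end of the path, by 0.4 kcal/mol, which counts as about the same.

Then comes the remaining level. The calculation finds that going from B3LYP-D3(BJ)/def2-SVP to ωB97M-V/def2-TZVP//B3LYP-D3(BJ)/def2-SVP, in electronic energy in the gas phase, raises the barrier, counted from the minimum at the reactant end of the path, by 8.6 kcal/mol.

What about the two ends of the path? At the geometry's own level the step has a reaction energy of 45.0 kcal/mol in electronic energy between the minima at the two ends of the path at B3LYP-D3(BJ)/def2-SVP in the gas phase. Leaving the dispersion term out gives a reaction energy of 42.5 kcal/mol in electronic energy between the minima at the two ends of the path at B3LYP/def2-SVP//B3LYP-D3(BJ)/def2-SVP in the gas phase. The remaining single point yields a reaction energy of 48.4 kcal/mol in electronic energy between the minima at the two ends of the path at ωB97M-V/def2-TZVP//B3LYP-D3(BJ)/def2-SVP in the gas phase.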